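The step is `CC1(C)CC(=O)[N-:1][N+:7]1=[CH2:9].C[CH:5]=[O:3]>>CC1(C)CC(=O)[N:1]2[N:7]1[CH2:9][O:3][C@@H:5]2C`. On the cyclic partner, N1 carries the formal negative charge and stands next to the ring carbonyl group. N7 carries the formal positive charge, stands next to the ring carbon with its two methyl groups, and is doubly bonded to the methylene end C9. On the aldehyde, C5 bears one methyl group and one hydrogen, and O3 is the carbonyl oxygen. As drawn, C9-O3 forms and N1-C5 forms. C9-N7 drops to a single bond, and O3-C5 drops to a single bond. As drawn, from left to right, this step is a 1,3-dipolar cycloaddition of an azomethine imine to a carbonyl group. How high is the barrier of this step? Which number belongs to which kind of energy, and from which starting point does the count run?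

What follows is electronic energy at ωB97M-V/def2-TZVP on geometries from B3LYP-D3(BJ)/def2-SVP in the gas phase, with each barrier counted from the separated molecules, wherever nothing else is named. The saddle point of the step lies at a 2.4 kcal/mol barrier above the separated molecules, in electronic energy at ωB97M-V/def2-TZVP//B3LYP-D3(BJ)/def2-SVP in the gas phase. With zero-point energy included, the calculation places it at a 4.9 kcal/mol barrier above the separated molecules, in electronic energy with zero-point energy at ωB97M-V/def2-TZVP//B3LYP-D3(BJ)/def2-SVP in the gas phase. The next kind of energy is enthalpy, and here the step has a 3.9 kcal/mol barrier above the separated molecules, in enthalpy at ωB97M-V/def2-TZVP//B3LYP-D3(BJ)/def2-SVP in the gas phase. The free energy of activation is the difference in free energy between the transition state and the reactants in their standard state, the quantity that enters the rate constant of transition state theory. The step has an 18.3 kcal/mol barrier above the separated molecules, in free energy (harmonic, 1 atm) at ωB97M-V/def2-TZVP//B3LYP-D3(BJ)/def2-SVP in the gas phase. Treating the low modes separately leads to an 18.2 kcal/mol barrier above the separated molecules, in free energy (low modes after Grimme, 1 atm) at ωB97M-V/def2-TZVP//B3LYP-D3(BJ)/def2-SVP in the gas phase. The standard state is the remaining choice. Changing it leads to a 16.4 kcal/mol barrier above the separated molecules, in free energy (harmonic, 1 M) at ωB97M-V/def2-TZVP//B3LYP-D3(BJ)/def2-SVP in the gas phase. With both choices made, the step has a 16.3 kcal/mol barrier above the separated molecules, in free energy (low modes after Grimme, 1 M) at ωB97M-V/def2-TZVP//B3LYP-D3(BJ)/def2-SVP in the gas phase.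

From where is the barrier counted? The two partners also form a complex, which offers a second starting point. From there the calculation finds a 12.0 kcal/mol barrier above the complex of the two partners, in electronic energy at ωB97M-V/def2-TZVP//B3LYP-D3(BJ)/def2-SVP in the gas phase. The same start leads to a 16.3 kcal/mol barrier above the complex of the two partners, in free energy (harmonic, 1 M) at ωB97M-V/def2-TZVP//B3LYP-D3(BJ)/def2-SVP in the gas phase. How far apart do the two starting points lie? Counted from the complex of the two partners the barrier in electronic energy at B3LYP-D3(BJ)/def2-SVP in the gas phase is 11.7 kcal/mol higher than counted from the separated molecules. One caution: in a basis of this size each partner borrows the other's basis functions once the two are close, which lowers the complex and the transition state by a few kcal/mol against the separated molecules (basis-set superposition). The path has a reaction energy that comes to -13.9 kcal/mol between the minima at the two ends of the path, in electronic energy at B3LYP-D3(BJ)/def2-SVP in the gas phase. The step has a reaction energy that comes to -19.2 kcal/mol between the minima at the two ends of the path, in electronic energy at ωB97M-V/def2-TZVP//B3LYP-D3(BJ)/def2-SVP in the gas phase.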